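Notes to self, one step to keep straight: `FC(F)(F)c1cccc(/[CH:5]=[CH:9]/[O:6][CH2:4][CH:3]=[CH2:8])c1>>FC(F)(F)c1cccc([C@@H:5]([CH2:8][CH:3]=[CH2:4])[CH:9]=[O:6])c1`.

First thing, the forecaster thought of a cyclic transition state with no intermediate on the way. It reasoned that the ring would hold C5, C9, O6, C4, C3 and C8.

As drawn, from left to right, this step is a Claisen-type [3,3]-sigmatropic rearrangement of an allyl vinyl or allyl aryl ether, sulfide or amine.

Read the drawing atom by atom. C5 carries the aryl ring and is double-bonded to C9. C9 holds O6, O6 holds C4, C4 holds C3, and C3 is double-bonded to the terminal carbon C8. The trifluoromethyl group sits meta to that chain on the ring. In the product C5 is joined to C8, C9 is an aldehyde carbon double-bonded to O6, and C3 and C4 make the terminal double bond. So C5-C8 forms and O6-C4 breaks. C9-O6 and C4-C3 each rise to a double bond, and C5-C9 and C3-C8 each drop to a single bond.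

For the boat the forecaster expected the two partial bonds to lie eclipsed across the ring. It reasoned that this eclipsing and poorer overlap of the allyl and vinyl fragments would raise the barrier above that of a chair. The aryl group on C5 should lose its conjugation with the enol ether double bond as C5 turns tetrahedral, and that loss should add a little more. The forecaster judged the remote trifluoromethyl group to have a small effect. For the lengths, the forecaster expected a looser ring with the forming C5-C8 bond stretched out. It reasoned that the oxygen lone pairs would assist the breaking of O6-C4. The transition state as a whole was expected to sit roughly midway between reactant and product.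

Now the calculation. The saddle point is a boat, with a single imaginary frequency of 370i cm-1. Within that mode, of the stretching of the two forming and breaking bonds in the imaginary mode, O6-C4 makes up 62%.

Take the ether bond, with O6-C4 measuring 1.42 Å at the reactant end of the path and O6-C4 measuring 2.02 Å at the transition state. The forecast of 1.98 Å for O6-C4 was 0.04 Å too short, which counts as a hit.

Turning to the new carbon-carbon bond, the optimised structure has C5-C8 measuring 2.46 Å. The forecast of 2.35 Å for C5-C8 was 0.11 Å too short, which counts as a hit. The path ends with C5-C8 measuring 1.53 Å at the product end of the path.

Next, how far the bonds have come, and one convention for that: by bond order is meant the Wiberg bond order in the IAO basis, by charge the IAO charge, at B3LYP-D3(BJ)/def2-SVP. The two bonds in question stand at a C5-C8 bond order of 0.25 at the transition state and an O6-C4 bond order of 0.35. The vinyl side of the ring carries a C9-O6 bond order of 1.47 and a C5-C9 bond order of 1.42. The allyl side carries a C4-C3 bond order of 1.42 and a C3-C8 bond order of 1.55. In terms of progress, C5-C8 has made 25% of its change in bond order, and O6-C4 has made 62% of its change in bond order. On average the two forming and breaking bonds stand at 44% of their change in bond order, with a synchronicity of 0.58 at the transition state. The blind forecast that the transition state would be central holds: the transition state is central.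

Last comes the climb itself, and the convention goes down here: what follows is electronic energy at ωB97M-V/def2-TZVP on geometries from B3LYP-D3(BJ)/def2-SVP in the gas phase wherever nothing else is named, with each barrier counted from the minimum at the reactant end of the path. The step as a whole comes with a -14.8 kcal/mol reaction energy in electronic energy between the minima at the two ends of the path at ωB97M-V/def2-TZVP//B3LYP-D3(BJ)/def2-SVP in the gas phase. A note on the medium for later: going from the gas phase to a conductor-like polarizable continuum model of acetonitrile at B3LYP-D3(BJ)/def2-SVP, in electronic energy, lowers the barrier, counted from the reactant at its lowest located minimum, by 1.1 kcal/mol. One more medium: going from the gas phase to a conductor-like polarizable continuum model of toluene at B3LYP-D3(BJ)/def2-SVP, in electronic energy, moves the barrier, counted from the reactant at its lowest located minimum, by 0.6 kcal/mol, which counts as about the same. Now the barrier across the functionals.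

On the geometries optimised at B3LYP-D3(BJ)/def2-SVP, the saddle point's and those of the minima on both sides, the barrier in electronic energy above the minimum at the reactant end of the path in the gas phase comes to 29.6 kcal/mol at B3LYP-D3(BJ)/def2-SVP, 37.3 kcal/mol at M06-2X/def2-TZVP, 31.5 kcal/mol at PBE0-D3(BJ)/def2-TZVP, 34.3 kcal/mol at ωB97X-D/6-311+G(d,p) and 35.7 kcal/mol at ωB97M-V/def2-TZVP. The blind forecast of 35.0 kcal/mol for the barrier in electronic energy above the minimum at the reactant end of the path at ωB97M-V/def2-TZVP//B3LYP-D3(BJ)/def2-SVP in the gas phase was 0.7 kcal/mol too low, which counts as a hit.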